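The bond to be made and the bond to be broken are read off the reaction `C[C:2]([CH3:6])=[CH:9][N-:4][N+:8]#[C:10]c1ccc(C(F)(F)F)cc1>>C[C:2](=[CH2:6])/[CH:9]=[N:4]\[N:8]=[CH:10]\c1ccc(C(F)(F)F)cc1`: H6-C10 forms and H6-C6 breaks. As drawn, from left to right, this step is a [1,6] shift of hydrogen from a methyl group, cis to the dipole on the far carbon of the vinyl group, to the nitrile carbon of an N-vinyl nitrile imine, giving an azine. This shift is one of two rival steps of this nitrile imine, and this calculation does not show it to beat the other, ring closure to a 4H-pyrazole. The reactant is a neutral molecule with separated formal charges: a negative charge on N4 and a positive charge on N8, the nitrogen triply bonded to C10. N4 is singly bonded to N8 and to C9. C9 carries one hydrogen and is doubly bonded to C2. C2 bears two methyl groups, and C6, with H6 among its three hydrogens, is the carbon of one of them. C10 carries a phenyl ring with a trifluoromethyl group in the para position, and in the reactant it bears no hydrogen. The product has no formal charges. In it, the former H6 stands on C10, and the triple bond N8-C10 of the reactant has become a double bond. C6 is a methylene end, and C6-C2 rises to a double bond. C2-C9 drops to a single bond, and C9-N4 rises to a double bond. The drawing of the product places C2 and N8 cis across C9-N4, and N4 and the phenyl ring trans across N8-C10. Every barrier is taken from the reactant at its lowest located minimum; the structures are the gas-phase ones throughout, and a solvent model is laid on them in single-point calculations; barriers are told in electronic energy, at B3LYP-D3(BJ)/def2-SVP. For this step a barrier of 25.6 kcal/mol in the gas phase stands beside one of 25.0 kcal/mol in a conductor-like polarizable continuum model of acetonitrile: the change of medium shifts the barrier by -0.6 kcal/mol. With 99 steps of this class counted, the barrier shifts by a median of -0.7 kcal/mol, in eight of ten steps by -1.1 kcal/mol to -0.3 kcal/mol; this step, itself counted, lies within that span. As for a further step of this class, take 0.7 kcal/mol off its barrier in the gas phase to estimate the one in the conductor-like model of acetonitrile, in most cases within 0.4 kcal/mol (so far does the span reach from its median); the margin is as wide as the shift scatters in the class and says nothing of a model's accuracy; more than half of the median shift is margin here (0.4 kcal/mol of 0.7 kcal/mol): the direction carries to a further step, the size much less so. With this step's own numbers the rule reads 25.6 kcal/mol less 0.7 kcal/mol, or 24.9 kcal/mol; in the conductor-like model of acetonitrile the calculation finds 25.0 kcal/mol, a distance of 0.1 kcal/mol, inside the margin; had nothing been taken off, 0.6 kcal/mol would lie between the two.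

How often such an estimate holds was counted on some computed cases of the class; for further cases it may hold less often.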